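Take the step `[BH3-:1][NH3+:9].C[C:3](C)=[N:2]c1ccco1>>[BH2:1][NH2:9].C[CH:3](C)[NH:2]c1ccco1`: H9-N2 forms and H1-C3 forms, while H9-N9 breaks and B1-H1 breaks. The step drawn here, read from left to right, is a transfer of two hydrogens from an amine borane to an imine. The hydrogen H1 starts on B1, which carries the formal negative charge as drawn, and ends on C3, the carbon that bears two methyl groups. The hydrogen H9 starts on N9, which carries the formal positive charge as drawn, and ends on N2, the nitrogen that bears a five-membered ring containing oxygen. C3-N2 drops to a single bond. B1 and N9 stay joined, and the product as drawn puts a formal charge on neither atom.

Between these two ends stands a saddle point. How high does it stand? In which kind of energy is that height read, and from which zero is it counted? What follows is electronic energy at ωB97M-V/def2-TZVP on geometries from B3LYP-D3(BJ)/def2-SVP in the gas phase wherever nothing else is named, with each barrier counted from the separated molecules. The calculation finds a barrier of 11.1 kcal/mol in electronic energy above the separated molecules at ωB97M-V/def2-TZVP//B3LYP-D3(BJ)/def2-SVP in the gas phase.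

The saddle point and the zero stay the same while the kind of energy is varied. Next on the scale stands a barrier of 9.8 kcal/mol in electronic energy with zero-point energy above the separated molecules at ωB97M-V/def2-TZVP//B3LYP-D3(BJ)/def2-SVP in the gas phase. Then comes a barrier of 8.8 kcal/mol in enthalpy above the separated molecules at ωB97M-V/def2-TZVP//B3LYP-D3(BJ)/def2-SVP in the gas phase. The two molecules next face a barrier of 21.5 kcal/mol in free energy (harmonic, 1 atm) above the separated molecules at ωB97M-V/def2-TZVP//B3LYP-D3(BJ)/def2-SVP in the gas phase. A separate treatment of the low modes yields a barrier of 21.9 kcal/mol in free energy (low modes after Grimme, 1 atm) above the separated molecules at ωB97M-V/def2-TZVP//B3LYP-D3(BJ)/def2-SVP in the gas phase. The standard state of a free energy for dissolved molecules is the reference concentration at which every species is counted. The computed pair for this reference consists of a barrier of 19.6 kcal/mol in free energy (harmonic, 1 M) above the separated molecules at ωB97M-V/def2-TZVP//B3LYP-D3(BJ)/def2-SVP in the gas phase and a barrier of 20.0 kcal/mol in free energy (low modes after Grimme, 1 M) above the separated molecules at ωB97M-V/def2-TZVP//B3LYP-D3(BJ)/def2-SVP in the gas phase.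

The two molecules also form a complex, and this minimum at the reactant end of the path is a second starting point. This zero gives the saddle point a barrier of 22.2 kcal/mol in electronic energy above the complex of the two partners at ωB97M-V/def2-TZVP//B3LYP-D3(BJ)/def2-SVP in the gas phase. The same complex also carries a barrier of 21.3 kcal/mol in free energy (low modes after Grimme, 1 atm) above the complex of the two partners at ωB97M-V/def2-TZVP//B3LYP-D3(BJ)/def2-SVP in the gas phase. How far apart do the two zeros lie? Counted from the complex of the two partners the barrier in electronic energy at B3LYP-D3(BJ)/def2-SVP in the gas phase is 14.0 kcal/mol higher than counted from the separated molecules. The depth of the complex is no sharp number here: in a double-zeta basis close partners borrow each other's basis functions, and that lowers both the complex and the transition state by a few kcal/mol against the separated molecules.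

Where does the step lead? The step ends with a reaction energy of -16.6 kcal/mol in electronic energy between the minima at the two ends of the path at B3LYP-D3(BJ)/def2-SVP in the gas phase. The path closes with a reaction energy of -20.1 kcal/mol in electronic energy between the minima at the two ends of the path at ωB97M-V/def2-TZVP//B3LYP-D3(BJ)/def2-SVP in the gas phase.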